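Start with the bonds in `C[C:8]#[N+:6][C-:7](C1OCCO1)[CH:1]=[CH2:3]>>C[C:8]1=[N:6][C:7](C2OCCO2)=[CH:1][CH2:3]1`: C8-C3 forms, and no bond on the drawing breaks. That new bond joins the two ends of the chain: C3, the terminal methylene carbon, and C8, which carries a methyl group. What else changes on the drawing? C1-C3 drops to a single bond. C7-C1 rises to a double bond. C8-N6 is drawn triple on the left and double on the right, while C7-N6 is drawn single on both sides. On the left, N6 carries a formal plus and C7 a formal minus; on the right, neither charge remains. C1 keeps its one hydrogen and C3 its two, so no hydrogen moves. The ring with two oxygens stands on C7 on both sides of the arrow. The drawn product holds two five-membered rings, and one of them is new.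

As drawn, from left to right, this step is a 1,5-electrocyclisation of a C-vinyl nitrile ylide.

So what do you want to know? How far has C8-C3 closed at the transition state? What happens meanwhile to the bonds around it? Do the two ends of the new bond take on charge? How high is the climb, and where does the step end?

Take the distance. The optimised saddle point has a single imaginary frequency of 384i cm-1. It shows a C8-C3 distance of 2.45 Å at the transition state. The closed ring then has a C8-C3 distance of 1.51 Å at the product end of the path.

How far is that in terms of bonding? The charges are IAO charges and the bond orders are of Wiberg's kind, in the IAO basis, at B3LYP-D3(BJ)/def2-SVP. The calculation has C8-C3 with a bond order of 0.32 at the transition state, and C8-C3 has covered 24% of the way to its product bond order. And the chain? It holds C7-C1 with a bond order of 1.33, C1-C3 with a bond order of 1.58 and C7-N6 with a bond order of 1.34. Beside these stands C8-N6 with a bond order of 1.94.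

What about charge at the two ends of the new bond? The calculation gives a charge of -0.01 e on C8 at the reactant end of the path and a charge of 0.07 e on C8 at the transition state. At the other end, the optimised structures carry a charge of -0.31 e on C3 at the reactant end of the path and a charge of -0.33 e on C3 at the transition state.

Where does all this put the saddle point between the two ends of the path? This is an early transition state. Along the path the bonds change in one stage.

Now the climb. The level is ωB97M-V/def2-TZVP//B3LYP-D3(BJ)/def2-SVP in the gas phase and the energies are given in enthalpy, unless something else is named; a barrier is counted from the minimum at the reactant end of the path. For this step the calculation arrives at an 8.5 kcal/mol barrier in enthalpy above the minimum at the reactant end of the path at ωB97M-V/def2-TZVP//B3LYP-D3(BJ)/def2-SVP in the gas phase. And where does the step end? The path comes out with a reaction energy in enthalpy between the minima at the two ends of the path at ωB97M-V/def2-TZVP//B3LYP-D3(BJ)/def2-SVP in the gas phase that comes to -51.1 kcal/mol.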